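Exam question: for the step `N#Cc1ccc(-c2cc[c:8]3c(c2)[c:2]([C:10](=[O:4])[O-:7])[n:3][o:6]3)cc1>>N#Cc1ccc(-c2cc[c:8]([O-:6])c([C:2]#[N:3])c2)cc1.[C:10](=[O:4])=[O:7]`, what is meant by "the barrier", and how many numbers can one saddle point carry?

Two bonds have to break, C10-C2 and N3-O6, and the drawing shows no new bond between atoms that start apart. When C10-C2 breaks, C10 leaves with O4 and O7 as carbon dioxide. O7-C10 rises to a double bond. When N3-O6 breaks, the five-membered ring opens, and C2-N3 rises to a triple bond. O6 remains bonded to C8 and ends with the formal negative charge, which starts on O7. The second aryl ring, with its cyano group, carries no labels and is drawn alike on both sides.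

As drawn, from left to right, this step is a Kemp decarboxylation, in which a 1,2-benzisoxazole-3-carboxylate loses carbon dioxide as the N-O bond breaks, drawn as one step.

Three questions are open. How high is the saddle point above the reactant? How does that number move with the kind of energy? How does it move with the level of theory and the medium?

The level is ωB97M-V/def2-TZVP//B3LYP-D3(BJ)/ma-def2-SVP (with p functions on hydrogen) in a conductor-like polarizable continuum model of acetonitrile, the energies are given in electronic energy and a barrier is counted from the reactant at its lowest located minimum, unless something else is named; the geometries were optimised in that medium too. On this footing, the step faces a 27.7 kcal/mol barrier above the reactant at its lowest located minimum, in electronic energy at ωB97M-V/def2-TZVP//B3LYP-D3(BJ)/ma-def2-SVP (with p functions on hydrogen) in a conductor-like polarizable continuum model of acetonitrile.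

The kinds of energy now come in turn, for the same saddle point. The vibrational zero-point term comes in with a 24.9 kcal/mol barrier above the reactant at its lowest located minimum, in electronic energy with zero-point energy at ωB97M-V/def2-TZVP//B3LYP-D3(BJ)/ma-def2-SVP (with p functions on hydrogen) in a conductor-like polarizable continuum model of acetonitrile. The enthalpy of activation is the enthalpy of the saddle point minus the enthalpy of the reactant. For this quantity the calculation has a 25.4 kcal/mol barrier above the reactant at its lowest located minimum, in enthalpy at ωB97M-V/def2-TZVP//B3LYP-D3(BJ)/ma-def2-SVP (with p functions on hydrogen) in a conductor-like polarizable continuum model of acetonitrile. The step then shows a 24.5 kcal/mol barrier above the reactant at its lowest located minimum, in free energy (harmonic, 1 atm) at ωB97M-V/def2-TZVP//B3LYP-D3(BJ)/ma-def2-SVP (with p functions on hydrogen) in a conductor-like polarizable continuum model of acetonitrile. The treatment of the low modes brings a 24.6 kcal/mol barrier above the reactant at its lowest located minimum, in free energy (low modes after Grimme, 1 atm) at ωB97M-V/def2-TZVP//B3LYP-D3(BJ)/ma-def2-SVP (with p functions on hydrogen) in a conductor-like polarizable continuum model of acetonitrile. The standard state is the remaining choice, and the harmonic treatment there has a 24.5 kcal/mol barrier above the reactant at its lowest located minimum, in free energy (harmonic, 1 M) at ωB97M-V/def2-TZVP//B3LYP-D3(BJ)/ma-def2-SVP (with p functions on hydrogen) in a conductor-like polarizable continuum model of acetonitrile. With the low modes treated as well, the step has a 24.6 kcal/mol barrier above the reactant at its lowest located minimum, in free energy (low modes after Grimme, 1 M) at ωB97M-V/def2-TZVP//B3LYP-D3(BJ)/ma-def2-SVP (with p functions on hydrogen) in a conductor-like polarizable continuum model of acetonitrile.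

The level of theory is the next thing to vary. Keeping the structures of the saddle point and of the minima on both sides as B3LYP-D3(BJ)/ma-def2-SVP (with p functions on hydrogen) gave them, the barrier in electronic energy above the reactant at its lowest located minimum in a conductor-like polarizable continuum model of acetonitrile is 19.5 kcal/mol at B3LYP-D3(BJ)/ma-def2-SVP (with p functions on hydrogen), 16.6 kcal/mol at B3LYP-D3(BJ)/def2-TZVP, 26.3 kcal/mol at ωB97X-D/def2-TZVP and 27.7 kcal/mol at ωB97M-V/def2-TZVP.

One comparison remains, in three parts. Going from the gas phase to a conductor-like polarizable continuum model of dichloromethane at B3LYP-D3(BJ)/ma-def2-SVP (with p functions on hydrogen), both on the geometries optimised in a conductor-like polarizable continuum model of acetonitrile, in electronic energy, raises the barrier, counted from the reactant at its lowest located minimum, by 12.4 kcal/mol. Likewise, going from the gas phase to a conductor-like polarizable continuum model of acetonitrile at B3LYP-D3(BJ)/ma-def2-SVP (with p functions on hydrogen), both on the geometries optimised in a conductor-like polarizable continuum model of acetonitrile, in electronic energy, raises the barrier, counted from the reactant at its lowest located minimum, by 13.8 kcal/mol. Finally, going from the gas phase to a conductor-like polarizable continuum model of water at B3LYP-D3(BJ)/ma-def2-SVP (with p functions on hydrogen), both on the geometries optimised in a conductor-like polarizable continuum model of acetonitrile, in electronic energy, raises the barrier, counted from the reactant at its lowest located minimum, by 14.1 kcal/mol.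

The step ends with a -25.8 kcal/mol reaction energy between the minima at the two ends of the path, in electronic energy at ωB97M-V/def2-TZVP//B3LYP-D3(BJ)/ma-def2-SVP (with p functions on hydrogen) in a conductor-like polarizable continuum model of acetonitrile. The geometry's own level has a -25.2 kcal/mol reaction energy between the minima at the two ends of the path, in electronic energy at B3LYP-D3(BJ)/ma-def2-SVP (with p functions on hydrogen) in a conductor-like polarizable continuum model of acetonitrile.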